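In `[CH3:8][OH:5].C/[N:9]=[CH:1]/c1cccnc1>>[CH2:8]=[O:5].C[NH:9][CH2:1]c1cccnc1`, H8-C1 and H5-N9 have to be made, H8-C8 and O5-H5 have to be broken. The step drawn here, read from left to right, is an uncatalysed transfer of two hydrogens from an alcohol to an imine. The alcohol is methanol, `[CH3:8][OH:5]`: C8 carries three hydrogens, H8 among them, and O5 carries H5. The imine, `C/[N:9]=[CH:1]/c1cccnc1`, has a double bond between C1 and N9. N9 bears a methyl group. C1 bears one hydrogen and a pyridine ring, joined at the ring carbon separated from the ring nitrogen by one ring carbon. H8 passes from C8 to C1, and H5 passes from O5 to N9. C8-O5 rises to a double bond, which gives formaldehyde, `[CH2:8]=[O:5]`, with two hydrogens left on C8. O5 in formaldehyde carries no hydrogen. C1-N9 drops to a single bond, which gives the amine `C[NH:9][CH2:1]c1cccnc1`. C1 there is a methylene carbon between the ring and N9, and N9 carries the former H5 as its one hydrogen. No structure was relaxed in a solvent model: each such model acts on the gas-phase geometries as they are; each barrier stands above the separated molecules; one level serves throughout, B3LYP-D3(BJ)/def2-SVP, and the energies are electronic. This step's barrier stands at 21.2 kcal/mol in the gas phase and at 22.0 kcal/mol in a conductor-like polarizable continuum model of acetonitrile, and the shift is +0.8 kcal/mol. Taking the 167 counted steps of the class together, the shifts centre on a median of +1.3 kcal/mol, with eight of ten inside +0.6 kcal/mol to +1.9 kcal/mol; this step is one of the counted; it lies within that span. For a further step that belongs to this class, add 1.3 kcal/mol to the value in the gas phase, and the result estimates that step's barrier in the conductor-like model of acetonitrile, the margin being 0.7 kcal/mol (so far does the span reach from its median); such a margin leaves the continuum model's own error aside; more than half of the median shift is margin here (0.7 kcal/mol of 1.3 kcal/mol): the direction carries to a further step, the size much less so. Taking this step as the case, 21.2 kcal/mol plus 1.3 kcal/mol is 22.5 kcal/mol; the calculation in the conductor-like model of acetonitrile gives 22.0 kcal/mol, a distance of 0.5 kcal/mol, inside the margin; had nothing been added, 0.8 kcal/mol would lie between the two. With the geometries unchanged, a better level, ωB97M-V/def2-TZVP, gives this step a gas-phase barrier of 31.6 kcal/mol.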